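`N#CC[N:6]=[N+:2]=[N-:8].COC(=O)C[C:3]#[CH:7]>>COC(=O)C[c:3]1[n:6](CC#N)[n:2][n:8][cH:7]1`

`N#CC[N:6]=[N+:2]=[N-:8].COC(=O)c1ccc([C:3]#[CH:7])cc1>>COC(=O)c1ccc(-[c:3]2[n:6](CC#N)[n:2][n:8][cH:7]2)cc1`

Taken from left to right as drawn, each of the two reactions is a 1,3-dipolar cycloaddition of an azide to an alkyne.

The (methoxycarbonyl)methyl member and the 4-(methoxycarbonyl)phenyl member differ in one thing: the group on C3. In the (methoxycarbonyl)methyl member a methylene carbon stands on C3 and carries the methyl ester. In the 4-(methoxycarbonyl)phenyl member a benzene ring stands on C3 through one of its carbons, and the methyl ester sits on the ring carbon opposite. The left-hand side of each reaction holds two molecules. One is the azide, a chain of N6, N2 and N8 with a cyanomethyl group on N6. The other is the terminal alkyne, with C3 triple-bonded to C7 and a hydrogen on C7. The right-hand side holds one molecule, built around a five-membered triazole ring that runs C3, N6, N2, N8, C7 and back to C3. In both reactions two bonds are new there: N6-C3 forms and N8-C7 forms. The triple bond between C3 and C7 is gone, as is the double bond between N6 and N2; a ring bond now joins each of these pairs. The changed group stands directly on C3 on both sides: on an alkyne carbon on the left, and on a ring carbon on the right, between N6 and C7. The ester group itself lies on none of the atoms whose bonds change.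

For both members the reaction energy is taken between the separate, relaxed molecules of the two sides, right-hand side less left-hand side; the same structures, those optimised at B3LYP-D3(BJ)/def2-SVP, are used at both levels; neither the kind of energy nor the medium changes: each number is an electronic reaction energy in the gas phase; lower means further towards the negative; at 1.0 kcal/mol or less apart, two reaction energies are too close to call.

At M06-2X/def2-TZVP the reaction energy of the (methoxycarbonyl)methyl member is -74.9 kcal/mol and that of the 4-(methoxycarbonyl)phenyl member -69.7 kcal/mol; the two differ by 5.2 kcal/mol, with the (methoxycarbonyl)methyl member the lower.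

The (methoxycarbonyl)methyl member has a reaction energy of -78.2 kcal/mol at ωB97M-V/def2-TZVP, the 4-(methoxycarbonyl)phenyl member one of -73.2 kcal/mol; the difference comes to 5.0 kcal/mol, and the lower value belongs to the (methoxycarbonyl)methyl member.

Subtracting the (methoxycarbonyl)methyl member's reaction energy from the 4-(methoxycarbonyl)phenyl member's gives the energy of a formal exchange: the 4-(methoxycarbonyl)phenyl member's reaction forwards, the (methoxycarbonyl)methyl member's backwards.

On going from M06-2X/def2-TZVP to ωB97M-V/def2-TZVP the reaction energy of the (methoxycarbonyl)methyl member shifts by -3.3 kcal/mol, the one of the 4-(methoxycarbonyl)phenyl member by -3.5 kcal/mol; the difference reads +5.2 kcal/mol at M06-2X/def2-TZVP and +5.0 kcal/mol at ωB97M-V/def2-TZVP and so changes by 0.2 kcal/mol.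

For 697 counted pairs from 504 reactions of the class, the median shift of a reaction energy is 3.5 kcal/mol in size, the median change of a difference 0.2 kcal/mol; eight in ten differences change by 0.4 kcal/mol or less; ranking is possible at M06-2X/def2-TZVP for 469 pairs: at ωB97M-V/def2-TZVP the ranking comes out the same in 432, opposite in none, too close to call in 37; this pair is one of the pairs counted for the class.

Given a further pair from this class, take the difference at ωB97M-V/def2-TZVP to be its value at M06-2X/def2-TZVP: within 0.4 kcal/mol of that value eight times out of ten; in 432 of the 469 ranked pairs the lower member stays the same; a difference changes by 0.2 kcal/mol in the median, a reaction energy on its own shifts by 3.5 kcal/mol: at least twice as much; the 0.4 kcal/mol reflects how the differences scatter, not how accurate either level is.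

This pair: a change of 0.2 kcal/mol in the difference, within the 0.4 kcal/mol that covers eight pairs in ten; the (methoxycarbonyl)methyl member stays the lower member, at M06-2X/def2-TZVP and at ωB97M-V/def2-TZVP.

How often such an estimate holds was counted on some computed cases of the class; for further cases it may hold less often.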